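Good morning, everyone. Begin with what the forecaster could see, and what it could not. It had the two structures of this step, the bonds that change, the level and the medium, and it had no number from the calculation. You start with the same view, so here is the reaction as drawn: `COc1ccc(/[CH:7]=[CH:1]/[CH2:8][B:4](Cl)Cl)cc1>>COc1ccc([C@@H:7]([CH:1]=[CH2:8])[B:4](Cl)Cl)cc1`. Read the left side with me. C7 carries the para-methoxyphenyl ring and is double-bonded to C1. C1 is joined to the methylene carbon C8, and C8 carries B4 with its two chlorines. On the right side, B4 sits on C7, which keeps the ring, and C1 and C8 share the double bond. Now read the drawing forward: B4-C7 forms and B4-C8 breaks, while C8-C1 rises to a double bond and C1-C7 drops to a single bond.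

As drawn, from left to right, this step is a 1,3-borotropic shift of an allylboron compound.

What would somebody with only this drawing say? The forecaster pictured boron bridging C7 and C8 across C1. It reasoned that the empty p orbital on boron would make the shift thermally allowed. The forecaster argued that the two chlorines would donate some electron density into that orbital, and that this would raise the barrier. The forecaster thought that the aryl group would polarise the alkene and put extra density at C7, which would help boron approach that carbon, but this premise is probably mistaken, as such a donor ring pushes density towards the far carbon, C1. Both boron-carbon distances should stretch beyond a normal single bond, in its reckoning. The forecaster expected the forming B4-C7 distance to be the shorter of the two, with B4-C8 somewhat longer. The forecaster concluded that the transition state would be central. From all this, the forecaster guessed a figure for the barrier and one for each of the two distances.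

Now you can open the calculation. What kind of path does it trace? The path has a single stage, and the saddle point on it has a single imaginary frequency of 369i cm-1. What does the motion across that saddle look like? B4-C7 makes up 27% of the stretching of the two forming and breaking bonds in the imaginary mode, and B4-C8 makes up 73% of the stretching of the two forming and breaking bonds in the imaginary mode.

Take the bond that has to go. Its starting point is a B4-C8 distance of 1.57 Å at the reactant end of the path. The optimised saddle point then has a B4-C8 distance of 1.92 Å at the transition state. The forecast of 2.25 Å for B4-C8 was 0.33 Å too long.

Turn to the bond that has to form. Its end point is a B4-C7 distance of 1.58 Å at the product end of the path. At the saddle point you find a B4-C7 distance of 1.74 Å at the transition state. The forecast of 2.08 Å for B4-C7 was 0.34 Å too long.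

Lengths are one measure, and the electrons give you another. By bond order is meant the Wiberg bond order in the IAO basis, by charge the IAO charge. What happens on the migrating boron? Compare a charge of 0.19 e on B4 at the reactant end of the path with a charge of 0.14 e on B4 at the transition state. At the carbon that boron leaves, compare a charge of -0.40 e on C8 at the reactant end of the path with a charge of -0.30 e on C8 at the transition state.

How far have the bonds come? The two bonds to boron show a B4-C7 bond order of 0.65 and a B4-C8 bond order of 0.51. In the carbon chain you read a C8-C1 bond order of 1.36 and a C1-C7 bond order of 1.15. B4-C7 stands at 67% of its change in bond order, and B4-C8 stands at 50% of its change in bond order. On average the two forming and breaking bonds stand at 58% of their change in bond order, with a synchronicity of 0.85 at the transition state. At the transition state, B4-C8 is less advanced than B4-C7. The blind forecast that the transition state would be central holds: the saddle point is central.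

That leaves the energy, and here you need the convention. The level is B3LYP-D3(BJ)/def2-SVP in the gas phase and the energies are given in electronic energy, unless something else is named; a barrier is counted from the reactant at its lowest located minimum. For the step as a whole, the calculation has a 6.3 kcal/mol reaction energy in electronic energy between the separate, relaxed molecules of the two sides at B3LYP-D3(BJ)/def2-SVP in the gas phase.

How high is the pass? Go through the treatments one at a time. The one to start with is a barrier in electronic energy above the reactant at its lowest located minimum at M06-2X/def2-TZVP//B3LYP-D3(BJ)/def2-SVP in the gas phase that comes to 21.5 kcal/mol.

Beside it stands a barrier in electronic energy above the reactant at its lowest located minimum at M06-2X/6-311+G(d,p)//B3LYP-D3(BJ)/def2-SVP in the gas phase that comes to 21.0 kcal/mol.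

A third treatment yields a barrier in electronic energy above the reactant at its lowest located minimum at PBE0-D3(BJ)/def2-SVP//B3LYP-D3(BJ)/def2-SVP in the gas phase that comes to 20.9 kcal/mol.

Next comes a barrier in electronic energy above the reactant at its lowest located minimum at B3LYP-D3(BJ)/def2-SVP in the gas phase that comes to 26.3 kcal/mol. The blind forecast of 20.0 kcal/mol for the barrier in electronic energy above the reactant at its lowest located minimum at B3LYP-D3(BJ)/def2-SVP in the gas phase was 6.3 kcal/mol too low.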